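The reaction as drawn for the methyl member is `C[C:5]([CH:3]=[CH2:9])=[CH2:2].O=[N+]([O-])[C:6]#[C:4]C(F)(F)F>>C[C:5]1=[CH:3][CH2:9][C:6]([N+](=O)[O-])=[C:4](C(F)(F)F)[CH2:2]1`. A nitro group sits on C6 and a trifluoromethyl group on C4, the two carbons of the triple bond. The ends of the diene are C2 and C9, and the new bonds C9-C6 and C2-C4 close a six-membered ring. The group that varies sits on C5, which forms no new bond and stands next to C2 and C3. It is methyl above and phenyl in `C=CC(=C)c1ccccc1`.

What should that group do? From the structures the forecaster reasoned that the alkyne would take electrons from the diene. It reasoned that anything making the diene a better donor should lower the barrier. The forecaster thought that methyl would donate weakly, whereas phenyl should donate by conjugation. It expected the twist of the ring and the conjugation already present in the diene to leave only a fraction of that effect. The forecaster expected the lower barrier for the phenyl member and put a figure on the gap.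

The setting, unless another is named: electronic energy, ωB97M-V/def2-TZVP//B3LYP-D3(BJ)/def2-SVP, the gas phase, with a barrier measured from the separated molecules. The blind forecast that the phenyl member would have the lower barrier holds: the barrier in electronic energy above the separated molecules at ωB97M-V/def2-TZVP//B3LYP-D3(BJ)/def2-SVP in the gas phase for the phenyl member, 6.6 kcal/mol, is lower than that for the methyl member, 8.0 kcal/mol. On the size of the gap, the blind forecast of 2.0 kcal/mol for the gap by which the phenyl member would lie below the other, both barriers taken in electronic energy above the separated molecules at ωB97M-V/def2-TZVP//B3LYP-D3(BJ)/def2-SVP in the gas phase, came out 0.6 kcal/mol too large, which counts as a hit. In the calculation, the barrier in electronic energy above the separated molecules at ωB97M-V/def2-TZVP//B3LYP-D3(BJ)/def2-SVP in the gas phase of the phenyl member lies 1.4 kcal/mol below that of the methyl member.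

How far has each bond come at the transition state? The bond orders are of Wiberg's kind, in the IAO basis, at B3LYP-D3(BJ)/def2-SVP. C2 stands next to C5, the atom that carries the varied group. The bond to ask about next is C2-C4. For this distance and for the progress of both bonds, the two members are about the same in the C2-C4 distance, the share of its change in bond order that C9-C6 has made and the share of its change in bond order that C2-C4 has made, all at the transition state.

C9 sits at the other end of the diene, and C6 carries the nitro group. That leaves C9-C6, where the members differ: C9-C6 at the transition state of the phenyl member, 2.59 Å, is longer than that bond at the transition state of the methyl member, 2.52 Å. Inside each member, C2-C4 at the transition state of the methyl member, 2.29 Å, is shorter than C9-C6, 2.52 Å, and C9-C6 at the transition state of the phenyl member, 2.59 Å, is longer than C2-C4, 2.27 Å. As for the place on the path, the transition state is early in both members.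

The step ends at `CC1=CCC([N+](=O)[O-])=C(C(F)(F)F)C1` and `O=[N+]([O-])C1=C(C(F)(F)F)CC(c2ccccc2)=CC1`. Across the whole step, the reaction energy in electronic energy between the separate, relaxed molecules of the two sides at ωB97M-V/def2-TZVP//B3LYP-D3(BJ)/def2-SVP in the gas phase for the methyl member, -87.3 kcal/mol, and that for the phenyl member, -87.3 kcal/mol, are about the same.

Does the C9-C6 distance at the transition state go along with the barrier here?

In this pair the lower barrier in electronic energy above the separated molecules at ωB97M-V/def2-TZVP//B3LYP-D3(BJ)/def2-SVP in the gas phase goes with the longer C9-C6 distance at the transition state.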